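At what point of its path does the saddle point of `C[C@H](C(F)F)[CH:6]=[O+:2][BH3-:8]>>C[C@H](C(F)F)[CH2:6][O:2][BH2:8]` lie, and where does that place this step among the steps of its class?

Let us begin with the bonds that have to change. The new bond H8-C6 forms, and the bond B8-H8 breaks. These are the two bonds drawn as forming and breaking, and they share one atom: the hydrogen H8 sits on B8 in the reactant and on C6 in the product. Two further bonds deserve a look. The bond C6-O2 is drawn double on the left, and it drops to a single bond on the right. The bond B8-O2 is drawn single on both sides.

Now take the two molecules in turn. The reactant is `[BH3-:8][O+:2]=[CH:6][C@H](C)C(F)F`. Its boron atom, B8, carries three hydrogens, H8 among them, and is bonded to O2, which is doubly bonded to C6. Formal charges are drawn on two atoms: a minus on B8 and a plus on O2. The product is `[BH2:8][O:2][CH2:6][C@H](C)C(F)F`. There B8 carries two hydrogens and remains bonded to O2, O2 is singly bonded to C6, and neither atom bears a formal charge.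

As drawn, from left to right, this step is a hydride shift from boron to carbon in the Lewis adduct of a borane and a carbonyl compound.

Let us walk along the reacting atoms, one at a time. The drawn chain runs H8, B8, O2, C6: H8 is joined to B8, B8 to O2, and O2 to C6. Apart from O2, boron bears hydrogens and nothing else, and O2 has no substituent beyond B8 and C6. C6 carries one hydrogen in the reactant and two in the product, the former H8 being the new one. Its single carbon neighbour is a stereocentre, drawn with the same configuration on both sides. That centre bears a hydrogen, a methyl group and a difluoromethyl group. The two fluorine atoms stand on the carbon of the difluoromethyl group, which is two bonds from C6. None of the bonds at the stereocentre is drawn as changing in this step.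

A bond's progress is the share made of its change in Wiberg bond order from end to end of the path; the energies, electronic, in the gas phase, at B3LYP-D3(BJ)/def2-SVP, count from the minimum at the reactant end of the path. 14.8 kcal/mol is the barrier, -41.5 kcal/mol the reaction energy. At the saddle point H8-C6 measures 2.08 Å (bond order 0.06) and B8-H8 measures 1.24 Å (bond order 0.87). 9%: so far, on the mean, the two forming and breaking bonds have come at the saddle point; over 238 steps of the class, computed alike, the median is 9%, and the middle eight tenths run from 5% to 13%: this step lies inside that span. Cut in two at their median reaction energy, -37.7 kcal/mol, these steps part so: the more downhill half has its saddle points at a median of 11%, the other half at 8%: 3 points apart, the more downhill half the further along, but step by step the tie is weak (a correlation of -0.25 between reaction energy and progress; short of -0.50): in this class the two halves do not part clearly; this step is of the more downhill half. The 167 classes computed alike, cut in three by their median reaction energies: in the most downhill third (-107.9 kcal/mol to -35.0 kcal/mol) the classes' saddle points lie at a median of 26%, in the middle third at 39%, in the third at the uphill end (-7.8 kcal/mol to +38.4 kcal/mol) at 51%; this step's class, at -37.7 kcal/mol, is of the first third; for related steps textbooks know this direction, the more downhill the earlier the saddle point, as the Hammond postulate; inside this step's own class, as said, the halves do not show it. Within 4 points of the median of this step's class: there lie eight of ten or more of its steps, and so much a next step of the class has to allow for.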